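Notes for later, on one saddle point at several levels. The reaction as drawn: `CS(=O)(=O)[N:7]=[N+:1]=[N-:5].CC[C:6]#[CH:3]>>CC[c:6]1[n:5][n:1][n:7](S(C)(=O)=O)[cH:3]1`. Left molecule first: N7 carries the methanesulfonyl group, N1 is the central nitrogen of the chain, and N5 is the terminal nitrogen with no substituent. In the alkyne, C6 carries the ethyl group and C3 is the terminal carbon with its one hydrogen. The step drawn here, read from left to right, is a 1,3-dipolar cycloaddition of an azide to an alkyne. Two bonds form, N7-C3 and N5-C6. The sulfonyl-bearing nitrogen N7 is therefore joined to the terminal carbon C3, and N5 to the ethyl-bearing carbon C6. The product as drawn has a five-membered ring of three nitrogens and two carbons, with the methanesulfonyl group on N7 and the ethyl group on C6.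

The saddle point and the minima on both sides were optimised at B3LYP-D3(BJ)/def2-SVP in the gas phase; every other level here is a single point on those structures. Open questions: how high does the saddle point stand above the two molecules, what is the reaction energy, and by how much does each number differ when the level is swapped?

Before any energy, the convention: unless the sentence names something else, read every energy as electronic energy at B3LYP-D3(BJ)/def2-SVP in the gas phase and every barrier as measured from the separated molecules. The starting number is a 13.9 kcal/mol barrier at B3LYP-D3(BJ)/def2-SVP in the gas phase, in electronic energy, above the separated molecules. For the step as a whole, the calculation has a reaction energy of -67.9 kcal/mol at B3LYP-D3(BJ)/def2-SVP in the gas phase, in electronic energy, between the separate, relaxed molecules of the two sides.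

Now one basis set for another, with the functional kept. This single point gives a 12.4 kcal/mol barrier at B3LYP-D3(BJ)/6-31G(d)//B3LYP-D3(BJ)/def2-SVP in the gas phase, in electronic energy, above the separated molecules. With B3LYP-D3(BJ)/def2-SVP as the reference, B3LYP-D3(BJ)/6-31G(d)//B3LYP-D3(BJ)/def2-SVP gives a barrier, counted from the separated molecules, that is 1.5 kcal/mol lower, in electronic energy in the gas phase. For the step as a whole it has a reaction energy of -68.7 kcal/mol at B3LYP-D3(BJ)/6-31G(d)//B3LYP-D3(BJ)/def2-SVP in the gas phase, in electronic energy, between the separate, relaxed molecules of the two sides.

Then the basis set stays and the functional is swapped. This second single point gives a 17.6 kcal/mol barrier at M06-2X/6-31G(d)//B3LYP-D3(BJ)/def2-SVP in the gas phase, in electronic energy, above the separated molecules. With B3LYP-D3(BJ)/def2-SVP as the reference, M06-2X/6-31G(d)//B3LYP-D3(BJ)/def2-SVP gives a barrier, counted from the separated molecules, that is 3.7 kcal/mol higher, in electronic energy in the gas phase. The step as a whole comes with a reaction energy of -71.8 kcal/mol at M06-2X/6-31G(d)//B3LYP-D3(BJ)/def2-SVP in the gas phase, in electronic energy, between the separate, relaxed molecules of the two sides. Outside that comparison, ωB97M-V/def2-TZVP, which benchmarks usually find more accurate, gives this step a barrier of 19.8 kcal/mol and a reaction energy of -66.2 kcal/mol on the same geometries.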